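`Cl/[CH:5]=[CH:3]\[CH:9]=[CH2:2].COC(=O)[C:6](Br)=[CH2:8]`

What happens to the barrier of this ring closure when the fluorine on C6 is swapped for a bromine?

Let us begin with the drawing, `Cl/[CH:5]=[CH:3]\[CH:9]=[CH2:2].COC(=O)[C:6](Br)=[CH2:8]>>COC(=O)[C@@:6]1(Br)[CH2:2][CH:9]=[CH:3][C@@H:5](Cl)[CH2:8]1`. One partner is `[CH2:2]=[CH:9]/[CH:3]=[CH:5]\Cl`, a chain of four carbons: C2, C9, C3 and C5. C2 is a methylene end, and C5 carries the chlorine. The other partner is `[CH2:8]=[C:6](Br)C(=O)OC` in the bromo member and `[CH2:8]=[C:6](F)C(=O)OC` in the fluoro member. Its C8 is a methylene end as well, and its C6 carries the ester group and the halogen. C2-C6 forms, C5-C8 forms, and the product is a ring of six atoms. The one change, the halogen, sits directly on C6, an atom that gains a bond. Both members share the rest of the drawing.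

What would one expect from these structures alone? The forecaster reasoned that fluorine would push its lone pair into the double bond and work against the ester group. It reasoned that bromine would donate less that way and would lower the acceptor orbital through its weak bond to carbon. The forecaster expected the bromine-bearing molecule to be the better electron acceptor as the new bonds begin to form. The forecaster thought that bromine would also accept the change of C6 toward a tetrahedral carbon more comfortably. The forecaster concluded that the bromo member would have the lower barrier; it guessed a size for the gap as well.

Barriers are counted from the separated molecules; unless something else is named they are given in electronic energy, in the gas phase, at ωB97M-V/def2-TZVP//B3LYP-D3(BJ)/def2-SVP. Each member's transition state is the exo one; the endo paths are not compared here. The blind forecast that the bromo member would have the lower barrier holds: the barrier in electronic energy above the separated molecules at ωB97M-V/def2-TZVP//B3LYP-D3(BJ)/def2-SVP in the gas phase for the bromo member, 25.0 kcal/mol, is lower than that for the fluoro member, 26.1 kcal/mol. On the size of the gap, the blind forecast of 1.5 kcal/mol for the gap by which the bromo member would lie below the other, both barriers taken in electronic energy above the separated molecules at ωB97M-V/def2-TZVP//B3LYP-D3(BJ)/def2-SVP in the gas phase, came out 0.4 kcal/mol too large, which counts as a hit. From the fluoro member to the bromo member, the barrier in electronic energy above the separated molecules at ωB97M-V/def2-TZVP//B3LYP-D3(BJ)/def2-SVP in the gas phase of the bromo member lies 1.1 kcal/mol below that of the fluoro member. For a second reading of the same pair, the barrier in electronic energy above the separated molecules at B3LYP-D3(BJ)/def2-SVP in the gas phase for the bromo member, 17.7 kcal/mol, is lower than that for the fluoro member, 18.9 kcal/mol.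

Now let us look at each transition state, bond by bond. By bond order is meant the Wiberg bond order in the IAO basis, by charge the IAO charge, at B3LYP-D3(BJ)/def2-SVP. Take the new bond at the carbon that bears the halogen. C2-C6 at the transition state of the fluoro member, 2.40 Å, is shorter than that bond at the transition state of the bromo member, 2.45 Å. Then turn to the other new bond. C5-C8 at the transition state of the bromo member, 2.11 Å, is shorter than that bond at the transition state of the fluoro member, 2.15 Å. Within each member, the two distances can be set side by side. In the fluoro member, C5-C8 at the transition state of the fluoro member, 2.15 Å, is shorter than C2-C6, 2.40 Å. In the bromo member, C5-C8 at the transition state of the bromo member, 2.11 Å, is shorter than C2-C6, 2.45 Å. The transition state is early in both members. At the end of the step, the reaction energy in electronic energy between the separate, relaxed molecules of the two sides at ωB97M-V/def2-TZVP//B3LYP-D3(BJ)/def2-SVP in the gas phase for the fluoro member, -49.0 kcal/mol, and that for the bromo member, -49.6 kcal/mol, are about the same.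

Back at the transition state, the charges come next. Start with the carbon that bears the halogen. The charge on C6 at the transition state of the bromo member, -0.12 e, is more negative than that at the transition state of the fluoro member, 0.23 e. At the two ends of the four-carbon chain, the two members are about the same in the charge on C2 and the charge on C5, all at the transition state. That leaves the methylene end of the halogen-bearing molecule. The charge on C8 at the transition state of the bromo member, -0.25 e, is more positive than that at the transition state of the fluoro member, -0.29 e.

Does the charge on C8 at the transition state go along with the barrier in this pair?

In this pair the lower barrier in electronic energy above the separated molecules at ωB97M-V/def2-TZVP//B3LYP-D3(BJ)/def2-SVP in the gas phase goes with the less negative charge on C8 at the transition state.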